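How much does the barrier of this step depend on the level of theory I choose?

Start with the bonds in `C=C[C:4](C(=O)OC)=[N+:5]=[N-:9].C[C:1]#[C:8]CO>>C=C[C@:4]1(C(=O)OC)[N:5]=[N:9][C:1](C)=[C:8]1CO`: C4-C8 and N9-C1 have to form. Nothing on the drawing has to break outright. C4-N5 drops to a single bond, and C8-C1, drawn triple on the left, stands double on the right. Now read the product. Its new ring holds five atoms, C4, N5, N9, C1 and C8, and C4 keeps its vinyl group and its ester group. C1 carries the methyl group and C8 the hydroxymethyl group.

As drawn, from left to right, this step is a 1,3-dipolar cycloaddition of a diazo compound to an alkyne.

Your question concerns one saddle point, so let us fix its structure. The saddle point and the minima on both sides were optimised at B3LYP-D3(BJ)/def2-SVP, in the gas phase. At the saddle point the reacting atoms form a ring of five atoms, and the shape is s-trans: the non-reacting carbonyl group on C4 has its oxygen on the side of its bond to C4 away from the double bond C4-N5. Every other level is a single point: the atoms stay where that optimisation put them, and only the energy is worked out anew.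

So there are two questions to ask. Which way does each level shift the barrier, and by how much? And what height does the barrier have at each level?

What follows is electronic energy at B3LYP-D3(BJ)/def2-SVP in the gas phase, with each barrier counted from the separated molecules, wherever nothing else is named.

Take the shifts now, each counted against the geometry's own level. Begin with the level that differs from it in basis set alone: going from B3LYP-D3(BJ)/def2-SVP to B3LYP-D3(BJ)/def2-TZVP//B3LYP-D3(BJ)/def2-SVP, in electronic energy in the gas phase, raises the barrier, counted from the separated molecules, by 3.6 kcal/mol. A second level shares that new basis set under another name: going from B3LYP-D3(BJ)/def2-SVP to PBE0-D3(BJ)/def2-TZVP//B3LYP-D3(BJ)/def2-SVP, in electronic energy in the gas phase, raises the barrier, counted from the separated molecules, by 2.7 kcal/mol. The third keeps the basis set of the geometry: going from B3LYP-D3(BJ)/def2-SVP to ωB97X-D/def2-SVP//B3LYP-D3(BJ)/def2-SVP, in electronic energy in the gas phase, raises the barrier, counted from the separated molecules, by 4.0 kcal/mol. The last level has a basis set of its own: going from B3LYP-D3(BJ)/def2-SVP to M06-2X/6-31G(d)//B3LYP-D3(BJ)/def2-SVP, in electronic energy in the gas phase, raises the barrier, counted from the separated molecules, by 2.9 kcal/mol.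

Now for the heights themselves. The starting point is a barrier of 15.6 kcal/mol in electronic energy above the separated molecules at B3LYP-D3(BJ)/def2-SVP in the gas phase. In the same order of levels, the calculation has a barrier of 19.2 kcal/mol in electronic energy above the separated molecules at B3LYP-D3(BJ)/def2-TZVP//B3LYP-D3(BJ)/def2-SVP in the gas phase, then a barrier of 18.3 kcal/mol in electronic energy above the separated molecules at PBE0-D3(BJ)/def2-TZVP//B3LYP-D3(BJ)/def2-SVP in the gas phase. The remaining two levels give a barrier of 19.6 kcal/mol in electronic energy above the separated molecules at ωB97X-D/def2-SVP//B3LYP-D3(BJ)/def2-SVP in the gas phase and a barrier of 18.5 kcal/mol in electronic energy above the separated molecules at M06-2X/6-31G(d)//B3LYP-D3(BJ)/def2-SVP in the gas phase.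

What about the two ends of the step, the separate molecules on the left and the ring on the right? The geometry's own level gives a -43.2 kcal/mol reaction energy in electronic energy between the separate, relaxed molecules of the two sides at B3LYP-D3(BJ)/def2-SVP in the gas phase. In the order used above come a -35.2 kcal/mol reaction energy in electronic energy between the separate, relaxed molecules of the two sides at B3LYP-D3(BJ)/def2-TZVP//B3LYP-D3(BJ)/def2-SVP in the gas phase and a -44.9 kcal/mol reaction energy in electronic energy between the separate, relaxed molecules of the two sides at PBE0-D3(BJ)/def2-TZVP//B3LYP-D3(BJ)/def2-SVP in the gas phase. The remaining two levels give a -49.4 kcal/mol reaction energy in electronic energy between the separate, relaxed molecules of the two sides at ωB97X-D/def2-SVP//B3LYP-D3(BJ)/def2-SVP in the gas phase and a -48.3 kcal/mol reaction energy in electronic energy between the separate, relaxed molecules of the two sides at M06-2X/6-31G(d)//B3LYP-D3(BJ)/def2-SVP in the gas phase.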